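Bonds to make and break, read off `C1CCC([C:1]2=[CH:6][CH2:8]O[CH2:4]2)C1>>C1CCC([c:1]2[cH:6][cH:8]o[cH:4]2)C1.[H][H]`: H4-H8 has to form, and H4-C4 and C8-H8 have to break. The step drawn here, read from left to right, is a loss of dihydrogen from a five-membered ring (a 1,4-elimination across the ring).

Note to self: take the left side slowly. The reactant `[CH:6]1=[C:1](C2CCCC2)[CH2:4]O[CH2:8]1` is a dihydrofuran carrying a cyclopentyl group, and it is one molecule on the left against two on the right. Its ring has five members: C1, C6, C8, the ring oxygen and C4. The oxygen has no label. Its two bonds, one to C8 and one to C4, are the same on both sides of the arrow.

C1 and C6 share the one double bond of the ring. C1 bears the cyclopentyl group, attached through a single carbon of that second ring, and C6 bears one hydrogen. C8 links C6 to the oxygen, and C4 links the oxygen to C1. Both are methylene carbons with two hydrogens each, and one hydrogen on each is named here after its carbon: H8 on C8, H4 on C4. So the two hydrogens that leave start on the two carbons flanking the oxygen, and they have no bond to each other in the reactant. The other hydrogen on each of these carbons stays put.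

On the right stands `[cH:8]1[cH:6][c:1](C2CCCC2)[cH:4]o1`, a furan. C4-C1 rises to a double bond, C6-C8 rises to a double bond, and C1-C6 drops to a single bond. C4 and C8 now bear one hydrogen each, and the cyclopentyl group is still on C1. Beside it stands `[H][H]`, dihydrogen, whose one bond is the new H4-H8.

B3LYP-D3(BJ)/def2-SVP for energies, geometries and harmonic frequencies alike, an ideal gas at 298.15 K and 1 atm; in this class one molecule passes through the saddle point, and barriers count from the reactant at its lowest located minimum. Added here are the changes in zero-point energy and thermal enthalpy and the entropy term, which is minus the temperature times the change in entropy. A correction of -4.3 kcal/mol leads from 51.5 kcal/mol in electronic energy to 47.2 kcal/mol in free energy. Four in five of 159 counted reactions of the class show a correction from -4.8 kcal/mol to -3.7 kcal/mol, median -4.1 kcal/mol; here it lies inside that range. Taking 4.1 kcal/mol off the electronic barrier of each of these reactions gave the one in free energy to within 0.7 kcal/mol in at least four cases in five: the margin to keep. What the median correction gives here, 47.4 kcal/mol, misses the computed 47.2 kcal/mol by 0.2 kcal/mol: inside the margin.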